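The forecaster had a drawing and no numbers. It could see the two molecules, the bonds that change, the level and the medium; it could see no energy, no length and no charge from the calculation. The drawing is this: `Cn1cc[n:1]c1.C/C=C/[CH2:3][Br:5]>>C/C=C/[CH2:3][n+:1]1ccn(C)c1.[Br-:5]`. The step drawn here, read from left to right, is a Menshutkin-type alkylation of an azine or azole at nitrogen by an alkyl halide. Partner A is `Cn1cc[n:1]c1`, which bears N1, and partner B is `C/C=C/[CH2:3][Br:5]`, which bears C3 and Br5.

Partner A is a five-membered ring with two nitrogens, one of them carrying a methyl group. The other nitrogen is N1, and it has no substituent. Partner B is a chain of four carbons with a double bond in the middle. C3 is the methylene end of that chain, bonded to Br5 and to one carbon of the double bond, and a methyl group stands at the opposite end. On the right of the arrow N1-C3 forms, C3-Br5 breaks, the ring carries a positive charge and bromide stands free.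

From these structures the forecaster reasoned that the lone pair on N1 should attack C3 and push bromide out. The forecaster thought the double bond beside C3 should ease the substitution by conjugating with that carbon. The forecaster thought the methyl group at the far end of the chain should make no real difference. The forecaster argued that a strongly charge-separated transition state should be stabilised by the polar medium. The forecaster expected a barrier of the usual kind for a reactive halide meeting a good neutral nitrogen. The forecaster judged that the step should be exothermic or close to thermoneutral, so the transition state should be central. The forecaster pictured C3-Br5 stretched well past its starting length and N1-C3 still long of its final value. The forecaster concluded that help from the double bond would permit both partial bonds to be long.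

Now to the calculation, one question at a time. The optimised saddle point comes with a single imaginary frequency of 254i cm-1. The imaginary mode moves both bonds. Of the stretching of the two forming and breaking bonds in the imaginary mode, N1-C3 makes up 50%, and of the stretching of the two forming and breaking bonds in the imaginary mode, C3-Br5 makes up 50%.

The bond to bromine is the place to start. Partner B begins with C3-Br5 measuring 2.03 Å at the reactant end of the path. At the saddle point the optimised structure has C3-Br5 measuring 2.58 Å at the transition state. The forecast of 2.50 Å for C3-Br5 is 0.08 Å shorter than the calculated value and counts as a hit.

The new bond comes next. The path ends with N1-C3 measuring 1.48 Å at the product end of the path. The saddle point has N1-C3 measuring 2.40 Å at the transition state. For this bond, the forecast of 2.10 Å for N1-C3 is 0.30 Å shorter than the calculated value.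

A second way to read the same structure is through its bonding. By bond order is meant the Wiberg bond order in the IAO basis, by charge the IAO charge. The saddle point has an N1-C3 bond order of 0.19 at the transition state and a C3-Br5 bond order of 0.40. N1-C3 has made 20% of its change in bond order, and C3-Br5 has made 56% of its change in bond order. On average the two forming and breaking bonds stand at 38% of their change in bond order. On the overall look of the saddle point, the blind forecast that the transition state would be central does not hold: the transition state is early. At the transition state, N1-C3 is less advanced than C3-Br5, and along the path C3-Br5 changes before N1-C3. Along the path the bonds change in one stage. The same structure has a synchronicity of 0.53 at the transition state.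

Charge comes next. Partner A has given up 0.16 e of charge at the transition state, and partner B has taken up 0.16 e of charge at the transition state. The ring nitrogen goes from a charge of -0.41 e on N1 at the reactant end of the path to a charge of -0.30 e on N1 at the transition state. The leaving atom goes from a charge of -0.18 e on Br5 at the reactant end of the path to a charge of -0.66 e on Br5 at the transition state.

That leaves the energies. Unless something else is named, an energy here is an electronic energy at B3LYP-D3(BJ)/ma-def2-SVP (with p functions on hydrogen) in a conductor-like polarizable continuum model of acetonitrile and a barrier is counted from the complex of the two partners; the geometries were optimised in that medium too. The orbitals of the two partners come first. The gap from the HOMO of partner A to the LUMO of partner B at B3LYP-D3(BJ)/ma-def2-SVP (with p functions on hydrogen), 5.3 eV, is smaller than the gap from the HOMO of partner B to the LUMO of partner A at B3LYP-D3(BJ)/ma-def2-SVP (with p functions on hydrogen), 7.1 eV. Then there is the price of bringing both molecules into shape. The electronic distortion energy of partner B at B3LYP-D3(BJ)/ma-def2-SVP (with p functions on hydrogen) in a conductor-like polarizable continuum model of acetonitrile, 10.8 kcal/mol, is larger than that of partner A, 0.1 kcal/mol. Against that price stands an electronic interaction energy of -4.5 kcal/mol between the two distorted partners at the transition state at B3LYP-D3(BJ)/ma-def2-SVP (with p functions on hydrogen) in a conductor-like polarizable continuum model of acetonitrile. Across the whole step the calculation has a -29.0 kcal/mol reaction energy between the minima at the two ends of the path, in electronic energy at B3LYP-D3(BJ)/ma-def2-SVP (with p functions on hydrogen) in a conductor-like polarizable continuum model of acetonitrile.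

The barrier is the number a synthetic chemist reads for, and here it comes in four versions. The opening version is a barrier of 14.5 kcal/mol above the complex of the two partners, in electronic energy at ωB97X-D/def2-TZVP//B3LYP-D3(BJ)/ma-def2-SVP (with p functions on hydrogen) in a conductor-like polarizable continuum model of acetonitrile. The second is a barrier of 13.0 kcal/mol above the complex of the two partners, in electronic energy at PBE0-D3(BJ)/def2-TZVP//B3LYP-D3(BJ)/ma-def2-SVP (with p functions on hydrogen) in a conductor-like polarizable continuum model of acetonitrile. The third is a barrier of 9.2 kcal/mol above the complex of the two partners, in electronic energy at B3LYP-D3(BJ)/def2-TZVP//B3LYP-D3(BJ)/ma-def2-SVP (with p functions on hydrogen) in a conductor-like polarizable continuum model of acetonitrile. The fourth is a barrier of 8.4 kcal/mol above the complex of the two partners, in electronic energy at B3LYP-D3(BJ)/ma-def2-SVP (with p functions on hydrogen) in a conductor-like polarizable continuum model of acetonitrile. The blind forecast of 18.5 kcal/mol for the barrier in electronic energy above the complex of the two partners at B3LYP-D3(BJ)/ma-def2-SVP (with p functions on hydrogen) in a conductor-like polarizable continuum model of acetonitrile lies 10.1 kcal/mol over the calculated value.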